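The forecaster saw two drawn structures, the list of bonds that change, and the method. It saw no energy, no distance and no bond order. The reactant is `C[N:7]([CH2:6][CH:5]=[CH2:3])[C:9](C(N)=O)=[CH2:8]` and the product is `C/[N:7]=[C:9](/C(N)=O)[CH2:8][CH2:3][CH:5]=[CH2:6]`.

What must happen can be read off the drawings. C8 is the methylene end of the double bond on C9, and C9 also carries the carboxamide group. N7 bears a methyl group and the allyl chain that runs from C6 through C5 to C3. In the product the new bond C8-C3 closes, and N7-C6 breaks. C9-N7 rises to a double bond and C8-C9 drops to a single bond. In the allyl part C6-C5 rises to a double bond and C5-C3 drops to a single bond. The reacting atoms form a ring of six atoms at the transition state, in a chair shape.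

How high would the barrier be? The forecaster reasoned that a neutral shift of this kind, with neither acid nor charge to help it, typically needs a thermal barrier that can still be reached. It thought that the carboxamide group pulls electron density from C8 and so partly opposes the attack from that carbon. It also thought that the same group steadies the growing carbon-nitrogen double bond through conjugation. The forecaster concluded that this push and pull should bring the barrier down only a little.

How long would the two partial bonds be? The forecaster expected N7-C6 to be stretched beyond its normal length yet still partly intact. It expected C8-C3 to be the longer of the two, since it thought that cleavage at the softer nitrogen would lead the process.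

Where on the path would the saddle point lie? The forecaster judged the two partial bonds to be of like extent and the ring to be roughly symmetric. It guessed a central transition state on those grounds, although it expected the reaction to release energy.

Now the geometry. In the optimised saddle point the carbon-carbon contact appears as a C8-C3 distance of 2.20 Å at the transition state. The forecast of 2.25 Å for C8-C3 came out 0.05 Å too long, which counts as a hit.

The bond to nitrogen starts from an N7-C6 distance of 1.48 Å at the reactant end of the path, and the saddle point shows an N7-C6 distance of 1.98 Å at the transition state. On this second distance, the forecast of 2.00 Å for N7-C6 came out 0.02 Å too long, which counts as a hit.

The next question is how far the bonds have come, and a convention is needed for it: by bond order is meant the Wiberg bond order in the IAO basis, by charge the IAO charge, at B3LYP-D3(BJ)/def2-SVP. By that count C8-C3 stands at 40% of its change in bond order at the transition state, and N7-C6 stands at 50% of its change in bond order. For the pair, the two forming and breaking bonds have made 45% of their change in bond order on average. The calculation also finds a synchronicity of 0.89 at the transition state, and the path has a single stage. As to the place of the saddle point on the path, the blind forecast that the transition state would be central holds: the saddle point is central.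

The energy remains. Its convention is this: barriers are counted from the reactant at its lowest located minimum; unless something else is named they are given in free energy (harmonic, 1 atm), in the gas phase, at ωB97M-V/def2-TZVP//B3LYP-D3(BJ)/def2-SVP. The reaction as a whole has a reaction energy of -12.2 kcal/mol in free energy (harmonic, 1 atm) between the separate, relaxed molecules of the two sides at ωB97M-V/def2-TZVP//B3LYP-D3(BJ)/def2-SVP in the gas phase. The climb to the saddle point comes out as a 33.3 kcal/mol barrier in free energy (harmonic, 1 atm) above the reactant at its lowest located minimum at ωB97M-V/def2-TZVP//B3LYP-D3(BJ)/def2-SVP in the gas phase. The blind forecast of 27.0 kcal/mol for the barrier in free energy (harmonic, 1 atm) above the reactant at its lowest located minimum at ωB97M-V/def2-TZVP//B3LYP-D3(BJ)/def2-SVP in the gas phase came out 6.3 kcal/mol too low.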